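I read the drawing: `COB(OC)/[CH:5]=[CH:2]/C.FC(F)(F)[C:6](=[O:4])[O:7][OH:9]>>COB(OC)[C@@H:5]1[C@@H:2](C)[O:9]1.FC(F)(F)[C:6]([OH:4])=[O:7]`. C5 carries the boron with its two methoxy groups. C2 carries a methyl group. C5 and C2 share the double bond. On the other molecule, O9 bears H9 and is joined to O7. O7 sits on C6, and C6 also bears O4 and the trifluoromethyl group.

Now the bonds. C2-O9 and C5-O9 form. O9-O7 and O9-H9 break. H9-O4 forms. C2-C5 drops to a single bond. O7-C6 rises to a double bond, and C6-O4 drops to a single bond. That is the whole change as drawn, and I have it straight.

The step drawn here, read from left to right, is an epoxidation of an alkene by a peracid (the Prilezhaev reaction).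

What should this cost? The forecaster reasoned that the boron group would withdraw some density from the double bond. It reasoned that the alkene would be less nucleophilic for this. The forecaster thought the methyl group would help slightly. The forecaster argued that the trifluoromethyl group would make the peracid a strong oxidant. The forecaster concluded that these effects would roughly cancel.

And the energy of the whole step? The forecaster reasoned that a weak oxygen-oxygen bond and a pi bond would give way to two strong carbon-oxygen bonds. It assumed that the boron group would change this balance only slightly.

Now I want energies. The level is ωB97M-V/def2-TZVP//B3LYP-D3(BJ)/def2-SVP in the gas phase, the energies are given in electronic energy and a barrier is counted from the separated molecules, unless something else is named. The saddle point stands at a barrier of 15.1 kcal/mol above the separated molecules, in electronic energy at ωB97M-V/def2-TZVP//B3LYP-D3(BJ)/def2-SVP in the gas phase. As for the barrier, the blind forecast of 15.0 kcal/mol for the barrier in electronic energy above the separated molecules at ωB97M-V/def2-TZVP//B3LYP-D3(BJ)/def2-SVP in the gas phase was 0.1 kcal/mol too low, which counts as a hit.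

I keep the same geometries and change the level. The barrier in electronic energy above the separated molecules in the gas phase, always with the saddle point and the minima on both sides as optimised at B3LYP-D3(BJ)/def2-SVP, comes to 2.3 kcal/mol at B3LYP-D3(BJ)/def2-SVP, 16.0 kcal/mol at M06-2X/6-31G(d), 9.8 kcal/mol at PBE0-D3(BJ)/def2-TZVP and 15.1 kcal/mol at ωB97M-V/def2-TZVP. I note that from B3LYP-D3(BJ)/def2-SVP to M06-2X/6-31G(d)//B3LYP-D3(BJ)/def2-SVP the barrier, counted from the separated molecules, rises by 13.7 kcal/mol; both barriers are in electronic energy in the gas phase. I note too that from B3LYP-D3(BJ)/def2-SVP to PBE0-D3(BJ)/def2-TZVP//B3LYP-D3(BJ)/def2-SVP the barrier, counted from the separated molecules, rises by 7.5 kcal/mol; both barriers are in electronic energy in the gas phase.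

Where does the step lead? The step ends at a reaction energy that comes to -58.3 kcal/mol between the minima at the two ends of the path, in electronic energy at ωB97M-V/def2-TZVP//B3LYP-D3(BJ)/def2-SVP in the gas phase. The same path has a reaction energy that comes to -57.8 kcal/mol between the minima at the two ends of the path, in electronic energy at B3LYP-D3(BJ)/def2-SVP in the gas phase. The step also has a reaction energy that comes to -50.7 kcal/mol between the separate, relaxed molecules of the two sides, in electronic energy at ωB97M-V/def2-TZVP//B3LYP-D3(BJ)/def2-SVP in the gas phase. The blind forecast of -50.0 kcal/mol for the reaction energy in electronic energy between the separate, relaxed molecules of the two sides at ωB97M-V/def2-TZVP//B3LYP-D3(BJ)/def2-SVP in the gas phase was 0.7 kcal/mol too high, which counts as a hit.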